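`C[C@@H:7]1[N:9]=[N:4][CH2:1][CH:6]=[C:5]1Cl>>C/[CH:7]=[C:5](\Cl)[CH:6]=[CH2:1].[N:9]#[N:4]`

`C[C@@H:7]1[N:9]=[N:4][CH2:1][CH:6]=[C:5]1Cc1ccccc1>>C/[CH:7]=[C:5](\Cc1ccccc1)[CH:6]=[CH2:1].[N:9]#[N:4]`

The two reactions drawn here belong to one class: read from left to right, each is a retro-Diels-Alder loss of dinitrogen from a 3,6-dihydropyridazine to a diene.

The chloro member and the benzyl member differ at one position: C5 carries a chlorine atom in the chloro member and a benzyl group in the benzyl member. Each reactant is a six-membered ring with two adjacent nitrogen atoms. Along the ring, a double bond joins N9 and N4; N4 is bonded to the methylene carbon C1, C1 to C6, and a double bond joins C6 to C5. C5 is bonded to C7, a stereocentre that bears a methyl group and a hydrogen and closes the ring through N9. In both members two bonds break, C7-N9 and C1-N4, and the ring opens. C7-C5 rises to a double bond, C6-C1 rises to a double bond, and C5-C6 drops to a single bond. The N4-N9 double bond becomes the triple bond of dinitrogen. The changed group stands on neither breaking bond: C5 is directly bonded to C6 and to C7, whose bond to N9 breaks. The products are dinitrogen and an open-chain diene with the methylene C1 at one end and the methyl group on C7 at the other, the chlorine atom or the benzyl group remaining on C5.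

Both levels use one set of geometries, optimised at B3LYP-D3(BJ)/def2-SVP; both members' barriers are counted from the reactant at its lowest located minimum; two barriers that lie 1.0 kcal/mol or less apart count as too close to call; every barrier below is an electronic energy in the gas phase.

The barriers at B3LYP-D3(BJ)/def2-SVP are 8.3 kcal/mol for the chloro member and 9.5 kcal/mol for the benzyl member: the chloro member has the lower barrier, by 1.2 kcal/mol.

At B3LYP-D3(BJ)/def2-TZVP one finds a barrier of 6.9 kcal/mol for the chloro member and of 8.0 kcal/mol for the benzyl member: the two lie 1.1 kcal/mol apart, and the chloro member has the lower barrier.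

The change from B3LYP-D3(BJ)/def2-SVP to B3LYP-D3(BJ)/def2-TZVP moves the chloro member's barrier by -1.4 kcal/mol and the benzyl member's by -1.5 kcal/mol; the gap, the benzyl member's barrier less the chloro member's, goes from +1.2 kcal/mol to +1.1 kcal/mol: a move of 0.1 kcal/mol.

Across 315 counted pairs of 253 reactions in this class, a barrier's move has a median size of 1.6 kcal/mol, a gap's move one of 0.3 kcal/mol, and eight of ten gaps move by no more than 0.7 kcal/mol; of the 144 pairs whose gap is called at B3LYP-D3(BJ)/def2-SVP, the order at B3LYP-D3(BJ)/def2-TZVP is the same in 123, the reverse in none and too close to call in 21; this pair is among those counted.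

For a further pair of this class, the gap at B3LYP-D3(BJ)/def2-SVP carries over to B3LYP-D3(BJ)/def2-TZVP as it is, within 0.7 kcal/mol in eight cases of ten; against a gap's 0.3 kcal/mol, a barrier's own median move is 1.6 kcal/mol: twice as much or more; how true either level is lies outside these numbers.

With 0.1 kcal/mol, the move of this pair's gap lies within the allowance of 0.7 kcal/mol; the order of the two holds, with the chloro member the lower at B3LYP-D3(BJ)/def2-SVP as at B3LYP-D3(BJ)/def2-TZVP.

How often such an estimate holds was counted on some computed cases of the class; for further cases it may hold less often.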